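The groups next to the metal come first in reading this step: `[Au+:4]<-1(<-[P:3](C(C)C)(C(C)C)C(C)C)<-[C:2](#[C:5]1c1c([NH2:1])ccc([C@@H]2NC(NC(C)=C2C(=O)OC2CCCC2)=O)c1)C>>[Au:4](<-[P:3](C(C)C)(C(C)C)C(C)C)[C:5]1c2c([NH2+:1][C:2]=1C)ccc([C@@H]1NC(NC(C)=C1C(=O)OC1CCCC1)=O)c2`. In the starting complex Au4 holds triisopropylphosphine, and beside it lies the alkyne C5-C2, with an aryl ring on C5 and a methyl group on C2. An arrow in the drawing marks a ligand atom that lends electrons to the metal, and arrows from neighbouring carbons stand together for one side-on hold. The aryl ring holds the amino nitrogen N1 on the carbon next to the one bonded to C5, and it also carries a dihydropyrimidinone ring with a cyclopentyl ester. The end of the step is an indole-type frame with Au4 on C5, the methyl group on C2 and N1 bearing its hydrogens. The step is the closure of a five-membered ring by a neighbouring heteroatom on a gold-bound alkyne. By the drawing, C2-N1 forms while Au4-C2 breaks. The source of the energies and structures is OrbMol v2 (a neural network potential). The system is a cation with one charge, treated without a counterion.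

The forecaster saw the drawing, the kind of step, the method and a note on the starting form, but no number. The forecaster took triisopropylphosphine as a bulky, strongly donating ligand that left the gold fragment a moderately soft acid, able to activate the alkyne well without making it extremely electrophilic. It judged the alkyne polarised by the aryl group on C5 and the methyl group on C2, with the gold already leaning toward C5 and C2 the more cationic end. It rated N1 a weak nucleophile, its lone pair partly delocalised into the ring, and it saw a strained endo approach to C2 that forced the C5-C2 unit to bend and the gold to slip from side-on to a sigma bond on C5. From this it predicted a moderate barrier and a fairly advanced saddle point. It treated the remote dihydropyrimidinone ester unit as a spectator, apart from some polarisation that stabilised the charge. In the product it weighed the new carbon-nitrogen sigma bond, the five-membered ring that it mistakenly took to be aromatic (the saturated N1 has no lone pair to give the ring) and the firm gold-carbon sigma bond against a charge localised on an acidic ammonium-like nitrogen and the lost aniline conjugation, and it settled on a moderately exothermic step.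

The calculated path begins with the atoms of the new ring. C2-N1 is 2.32 Å at the saddle point and 1.53 Å in the product form. For C2-N1 at the transition state the forecast came to 1.98 Å, 0.34 Å too short. In the reactant form Au4-C2 is 2.30 Å, at the transition state 2.84 Å, in the product form 3.14 Å. On Au4-C2 at the saddle point the forecaster said 2.70 Å, which is 0.14 Å too short. Au4-C5 is 2.27 Å in the reactant form, 2.11 Å at the transition state and 2.07 Å in the product form. C5-C2 is 1.23 Å in the reactant form, 1.26 Å at the saddle and 1.33 Å in the product form. At the saddle point the angle Au4-C5-C2 comes to 113°; it is 75° in the reactant form and 134° in the product form. The gold centre and its phosphine complete the geometry. At the transition state the angle P3-Au4-C5 is 170°, in the product form 171°. Au4-P3 is 2.31 Å in the reactant form, 2.31 Å at the saddle and 2.32 Å in the product form. The energies come last. OrbMol v2 imitates ωB97M-V/def2-TZVPD, and a small network trained at that level on like steps corrected the electronic energies. Zero-point energy is left out of the electronic energies. Numbers mean gas-phase electronic energy, counted from the starting minimum. The step passes over a barrier that comes to 14.3 kcal/mol. The path was followed from one starting conformer. For the barrier the guess was 14.0 kcal/mol, 0.3 kcal/mol too low. The end lies 5.1 kcal/mol below the start. The forecast of -10.0 kcal/mol for the end minus the start turned out 4.9 kcal/mol too low.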